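What has to be known before any energy is worth asking for? Start with nothing but the drawing: `COc1ccc([C:6]2=[CH:5][C:8](=O)[CH2:9]2)cc1>>COc1ccc([C:6]([CH:5]=[C:8]=O)=[CH2:9])cc1`. C6 carries the methoxyphenyl group, and C5 beside it carries one hydrogen. C8 is the carbonyl carbon, and C9 is a methylene group that links C8 back to C6. These four carbons make up a four-membered ring in the reactant, with the ring's double bond between C5 and C6. On the right of the arrow that ring is gone. C8-C9 breaks. C6-C9 rises to a double bond, C5-C6 drops to a single bond, and C8-C5 rises to a double bond, which leaves C8 with two double bonds, one to carbon and one to oxygen. The step drawn here, read from left to right, is an electrocyclic ring opening of a cyclobutenone to a vinylketene.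

The saddle point and the minima on both sides of it were optimised at B3LYP-D3(BJ)/def2-SVP, and each further level here is a single point on those geometries. A sceptic now has three questions. How high does this saddle point stand above the reactant? How much of that number belongs to the level? And what of the product at each level?

Any figure needs its terms stated: barriers are counted from the reactant at its lowest located minimum; unless something else is named they are given in electronic energy, in the gas phase, at B3LYP-D3(BJ)/def2-SVP. What does the first single-point level do to the barrier? In electronic energy in the gas phase, the change from B3LYP-D3(BJ)/def2-SVP to M06-2X/6-31G(d)//B3LYP-D3(BJ)/def2-SVP raises the barrier, counted from the reactant at its lowest located minimum, by 3.7 kcal/mol. And the second single-point level? In electronic energy in the gas phase, the change from B3LYP-D3(BJ)/def2-SVP to PBE0-D3(BJ)/def2-SVP//B3LYP-D3(BJ)/def2-SVP raises the barrier, counted from the reactant at its lowest located minimum, by 3.0 kcal/mol.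

Those are differences, and the heights themselves are still to come. The barrier in electronic energy above the reactant at its lowest located minimum in the gas phase, always with the saddle point and the minima on both sides as optimised at B3LYP-D3(BJ)/def2-SVP, comes to 25.3 kcal/mol at B3LYP-D3(BJ)/def2-SVP, 29.0 kcal/mol at M06-2X/6-31G(d) and 28.3 kcal/mol at PBE0-D3(BJ)/def2-SVP.

Now the other end of the path: how far apart do the reactant and the product stand, level by level? The optimised structures carry a reaction energy of 1.9 kcal/mol between the reactant and the product, each at its lowest located minimum, in electronic energy at B3LYP-D3(BJ)/def2-SVP in the gas phase. Next comes a reaction energy of 3.9 kcal/mol between the reactant and the product, each at its lowest located minimum, in electronic energy at M06-2X/6-31G(d)//B3LYP-D3(BJ)/def2-SVP in the gas phase. Then comes a reaction energy of 6.6 kcal/mol between the reactant and the product, each at its lowest located minimum, in electronic energy at PBE0-D3(BJ)/def2-SVP//B3LYP-D3(BJ)/def2-SVP in the gas phase.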